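The bonds to be made and broken carry their atom labels in `COC[C:9](=[CH2:8])[CH2:7][O:1][S@@:3](C)=O>>COC[C:9]([CH2:8][S@:3](C)(=O)=[O:1])=[CH2:7]`. As drawn, from left to right, this step is a [2,3] rearrangement of an allyl sulfinate to an allyl sulfone. C8-S3 is the bond to be made and C7-O1 the bond to be broken. In the reactant, the sulfur atom S3 carries a methyl group, a doubly bonded oxygen and the singly bonded oxygen O1. O1 links S3 to the methylene carbon C7, and C7 is bonded to C9. C9 bears a methoxymethyl group and is doubly bonded to the terminal methylene carbon C8. In the product, S3 is bonded to C8, to its methyl group and to two doubly bonded oxygens, one of them O1. C8-C9 drops to a single bond, C9-C7 rises to a double bond, and O1-S3 rises to a double bond. C8 is now a methylene carbon between C9 and S3, and C7 is the terminal methylene carbon of the alkene. At the saddle point the reacting atoms O1, S3, C8, C9 and C7 form a ring of five atoms. One level serves throughout, B3LYP-D3(BJ)/def2-SVP, and the energies are electronic; the structures are the gas-phase ones throughout, and a solvent model is laid on them in single-point calculations; the zero of every barrier is the reactant at its lowest located minimum. This step has a barrier of 34.5 kcal/mol in a conductor-like polarizable continuum model of acetonitrile and one of 34.9 kcal/mol in the SMD (solvation model based on density) continuum model of acetonitrile; that makes a shift of +0.4 kcal/mol. Across the 96 steps counted in this class, eight of ten shifts lie from +0.3 kcal/mol to +0.9 kcal/mol, around a median of +0.5 kcal/mol; this step, itself counted, lies within that span. Where a further step of this class comes in, its barrier in the conductor-like model of acetonitrile plus 0.5 kcal/mol stands for the one in the SMD model of acetonitrile, plus or minus 0.4 kcal/mol (so far does the span reach from its median); no error of a continuum model is in that margin, only the spread of the shift; with 0.4 kcal/mol of margin on 0.5 kcal/mol, eight cases of ten share the sign of the shift, while its size runs from +0.3 kcal/mol to +0.9 kcal/mol. Worked through for this step, 34.5 kcal/mol plus 0.5 kcal/mol equals 35.0 kcal/mol; in the SMD model of acetonitrile the calculation finds 34.9 kcal/mol, and that leaves 0.1 kcal/mol, inside the margin; had nothing been added, 0.4 kcal/mol would lie between the two.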